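`C[C:3]1=[C:2](C)[C@@H:1](Br)[C:6]1=O`

The group on C1 is what varies here. Four groups are tried at that one position: bromo, methyl, chloro and fluoro. I write the four reactants out in that sequence: `C[C:3]1=[C:2](C)[C@@H:1](Br)[C:6]1=O`, `CC1=C(C)[C@@H](C)C1=O`, `CC1=C(C)[C@@H](Cl)C1=O`, `CC1=C(C)[C@@H](F)C1=O`.

Each is drawn with a four-membered ring. Now I walk round that ring. C1 carries a hydrogen and the varied group. C2 and C3 each carry a methyl group, and they share the double bond of the ring. C6 is the carbonyl carbon. It is bonded to C3 and to C1, and that closes the ring.

Next, the reaction. I take the bromo member as my model: `C[C:3]1=[C:2](C)[C@@H:1](Br)[C:6]1=O>>C[C:3](/[C:2](C)=[CH:1]/Br)=[C:6]=O`. I read it atom by atom. C6-C1 breaks. That is the one bond lost. No new bond joins atoms that were apart. C6-C3 rises to a double bond. C2-C1 rises to a double bond. C3-C2 drops to a single bond. The ring is gone and an open chain stands in its place. In that chain, C6 sits between C3 and its oxygen, in a ketene unit. C1 is now the far end of the chain, still with its hydrogen and its group.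

I check the other three: `C[C:3]1=[C:2](C)[C@@H:1](C)[C:6]1=O>>C[C:3](/[C:2](C)=[CH:1]/C)=[C:6]=O`, `C[C:3]1=[C:2](C)[C@@H:1](Cl)[C:6]1=O>>C[C:3](/[C:2](C)=[CH:1]/Cl)=[C:6]=O`, `C[C:3]1=[C:2](C)[C@@H:1](F)[C:6]1=O>>C[C:3](/[C:2](C)=[CH:1]/F)=[C:6]=O`. The same bonds change in each, and the labels are the same too. Good. I can speak of all four at once.

Now, what differs? One thing only: the group on C1. Where does it sit relative to the reacting atoms? Right on one of them. C1 is an atom of the breaking bond C6-C1. C1 is also an atom of C2-C1, which rises to a double bond. The group itself stays on C1 from reactant to product. It is a spectator by bonds, but it stands at the reacting site.

I sort the members by the atom bonded to C1. Bromo, chloro and fluoro put a halogen atom there. Methyl puts a carbon there. That makes two groups: three halogen members and one carbon member. I keep that split in mind.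

What is open? How high is the climb to the transition state for each member? How large is the gap between the members? What is the reaction energy of each opening? What does each transition state look like? I take these one at a time.

I need energies now, and a convention for them. What follows is electronic energy at ωB97M-V/def2-TZVP on geometries from B3LYP-D3(BJ)/def2-SVP in the gas phase wherever nothing else is named, with each barrier counted from the reactant at its lowest located minimum.

The barriers come next. In rising order of the barrier in electronic energy above the reactant at its lowest located minimum at ωB97M-V/def2-TZVP//B3LYP-D3(BJ)/def2-SVP in the gas phase: the chloro member, 28.7 kcal/mol, and the fluoro member, 29.0 kcal/mol, and the bromo member, 29.2 kcal/mol, about the same; the methyl member, 31.0 kcal/mol. The calculation then gives a range of 2.3 kcal/mol between the lowest and the highest value of the barrier in electronic energy above the reactant at its lowest located minimum at ωB97M-V/def2-TZVP//B3LYP-D3(BJ)/def2-SVP in the gas phase in the series.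

I move to one other quantity. Does the reaction energy change from member to member along with the barrier? Every member turns a ring into a chain, and I want each value on the page. The ring opening comes with a reaction energy for the bromo member of 6.1 kcal/mol in electronic energy between the separate, relaxed molecules of the two sides at ωB97M-V/def2-TZVP//B3LYP-D3(BJ)/def2-SVP in the gas phase. Beside it I set a reaction energy for the methyl member of 5.5 kcal/mol in electronic energy between the separate, relaxed molecules of the two sides at ωB97M-V/def2-TZVP//B3LYP-D3(BJ)/def2-SVP in the gas phase. Then I write down a reaction energy for the chloro member of 5.1 kcal/mol in electronic energy between the separate, relaxed molecules of the two sides at ωB97M-V/def2-TZVP//B3LYP-D3(BJ)/def2-SVP in the gas phase. That leaves a reaction energy for the fluoro member of 6.8 kcal/mol in electronic energy between the separate, relaxed molecules of the two sides at ωB97M-V/def2-TZVP//B3LYP-D3(BJ)/def2-SVP in the gas phase.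

Now I go to the transition state itself. I watch the one bond that breaks, and I need a scale for it. The bond orders are of Wiberg's kind, in the IAO basis and the charges are IAO charges, at B3LYP-D3(BJ)/def2-SVP. How far has C6-C1 come in each member? C6-C1 has made 61% of its change in bond order at the transition state of the bromo member, and C6-C1 has made 58% of its change in bond order at the transition state of the methyl member. C6-C1 has made 60% of its change in bond order at the transition state of the chloro member, and C6-C1 has made 59% of its change in bond order at the transition state of the fluoro member.

Where does each transition state stand on the way from reactant to product? The transition state of the bromo member is late, and the transition state of the chloro member is late. The transition state of the fluoro member is central, and the transition state of the methyl member is central.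

Last I turn to charge, atom by atom. C6 is the carbonyl carbon of the ring. What does it carry in each member? I find 0.39 e on C6 at the transition state of the bromo member, and 0.37 e on C6 at the transition state of the methyl member. Beside these stand 0.38 e on C6 at the transition state of the chloro member, and 0.36 e on C6 at the transition state of the fluoro member.

C1 is the atom that bears the varied group. That is the atom where my two groups of members part. What does it carry? In rising order of the charge on C1 at the transition state: the bromo member, -0.30 e; the chloro member, -0.25 e; the methyl member, -0.21 e; the fluoro member, 0.05 e.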